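The bonds to name in `CC1=C(C(=O)[O-])N2C(=O)[C@@H](NC(=O)[C@H](Br)c3ccccc3)[C@H]2[S@@+:8]([O-:1])C1.[CH3:6][Br:9]>>CC1=C(C(=O)[O-])N2C(=O)[C@@H](NC(=O)[C@H](Br)c3ccccc3)[C@H]2[S@@+:8]([O:1][CH3:6])C1.[Br-:9]` are O1-C6, which forms, and C6-Br9, which breaks. The drawing shows an SN2 attack on an alkyl halide by an anion.

Read the partners as drawn. O1 is the negatively charged oxygen on S8, and S8 carries a positive formal charge. The substrate has a second negative charge on its carboxylate group. Its ring system is a six-membered ring fused to a four-membered ring that holds an amide carbonyl. A side chain on that four-membered ring carries another bromine, on the carbon bearing the phenyl ring, and this part of the molecule is the same on both sides of the drawing. C6 of the bromomethane bears three hydrogens and Br9. In the product, O1 bears the methyl group, S8 keeps its positive formal charge, and Br9 is bromide.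

What does the transition state look like? How far is C6 from O1 and from Br9 there? Which of the two bonds has come further? S8-O1 is drawn as a single bond on both sides, so does its bond order stay put? And which partner supplies the electrons?

Two reference lengths help here: the reactants have C6-Br9 at 1.95 Å at the reactant end of the path, and the product has O1-C6 of length 1.46 Å at the product end of the path. The structure in between has O1-C6 measuring 1.84 Å and C6-Br9 at 2.58 Å at the transition state.

How much bonding do those lengths carry? A note for what comes next: GFN2-xTB provided both the charges and the Wiberg bond orders. Here the computation returns an O1-C6 bond order of 0.42 in the transition structure beside a C6-Br9 bond order of 0.47. The oxygen's other bond shows an S8-O1 bond order of 1.50. The substrate has given up charge at the transition state, and the bromomethane has taken up charge at the transition state.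

The last question is how high the climb is. The neural network potential OrbMol v2 provided the structures and energies. For the energy, numbers mean gas-phase electronic energy, counted from the two partners' complex, where nothing else is named. On that basis, the step has a barrier of 27.5 kcal/mol. The path was traced from a single starting conformer. The potential approximates ωB97M-V/def2-TZVPD.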